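We begin at the board with the groups on the reacting atoms in `C[CH2:1][OH:5].COC(OC)/[CH:3]=[N:4]/C>>C[CH:1]=[O:5].COC(OC)[CH2:3][NH:4]C`. On the left, C1 carries a methyl group and the hydroxyl oxygen O5, and H5 sits on O5. In the partner, C3 is double bonded to N4, and C3 also bears a carbon with two methoxy groups, while N4 carries a methyl group. Now we read off what has to change: H1-C1 breaks and H1-C3 forms, and O5-H5 breaks and H5-N4 forms. C1-O5 rises to a double bond, and C3-N4 drops to a single bond.

The step drawn here, read from left to right, is an uncatalysed transfer of two hydrogens from an alcohol to an imine.

The forecaster pictured one concerted event. It reasoned that none of the groups on the reacting atoms would matter greatly. It expected the price to lie in stretching two strong bonds with no catalyst present. The forecaster reasoned that losing the carbon-nitrogen double bond would pay out energy, and that oxidising the alcohol would cost slightly less. It expected the step to release energy overall.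

Before any figure goes on the board, the level is ωB97M-V/def2-TZVP//B3LYP-D3(BJ)/def2-SVP in the gas phase, the energies are given in electronic energy and a barrier is counted from the separated molecules, unless something else is named. For our saddle point the calculation finds a barrier of 29.6 kcal/mol above the separated molecules, in electronic energy at ωB97M-V/def2-TZVP//B3LYP-D3(BJ)/def2-SVP in the gas phase. The blind forecast of 40.0 kcal/mol for the barrier in electronic energy above the separated molecules at ωB97M-V/def2-TZVP//B3LYP-D3(BJ)/def2-SVP in the gas phase proved 10.4 kcal/mol too high.

Now we walk through the kinds of energy, one line of the board at a time. Next on the board is a barrier of 27.5 kcal/mol above the separated molecules, in electronic energy with zero-point energy at ωB97M-V/def2-TZVP//B3LYP-D3(BJ)/def2-SVP in the gas phase. Enthalpy takes the following line, with a barrier of 26.8 kcal/mol above the separated molecules, in enthalpy at ωB97M-V/def2-TZVP//B3LYP-D3(BJ)/def2-SVP in the gas phase. The free energy of activation is the difference in Gibbs free energy between the saddle point and the starting state, the quantity that enters a rate. Here we write a barrier of 39.8 kcal/mol above the separated molecules, in free energy (harmonic, 1 atm) at ωB97M-V/def2-TZVP//B3LYP-D3(BJ)/def2-SVP in the gas phase. The low modes get their own line, and it carries a barrier of 40.4 kcal/mol above the separated molecules, in free energy (low modes after Grimme, 1 atm) at ωB97M-V/def2-TZVP//B3LYP-D3(BJ)/def2-SVP in the gas phase. The standard state is our final entry, with a barrier of 37.9 kcal/mol above the separated molecules, in free energy (harmonic, 1 M) at ωB97M-V/def2-TZVP//B3LYP-D3(BJ)/def2-SVP in the gas phase. Beside it stands a barrier of 38.5 kcal/mol above the separated molecules, in free energy (low modes after Grimme, 1 M) at ωB97M-V/def2-TZVP//B3LYP-D3(BJ)/def2-SVP in the gas phase.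

We turn to the starting point of the count. The two partners can settle into a complex, and that complex is a zero of its own. From there the calculation has a barrier of 37.4 kcal/mol above the complex of the two partners, in electronic energy at ωB97M-V/def2-TZVP//B3LYP-D3(BJ)/def2-SVP in the gas phase. The matching free-energy entry is a barrier of 36.6 kcal/mol above the complex of the two partners, in free energy (harmonic, 1 atm) at ωB97M-V/def2-TZVP//B3LYP-D3(BJ)/def2-SVP in the gas phase.

Let us set the two zeros side by side on the board. Here counted from the complex of the two partners the barrier in electronic energy at B3LYP-D3(BJ)/def2-SVP in the gas phase is 12.4 kcal/mol higher than counted from the separated molecules. The depth of the complex is no sharp number here: in a double-zeta basis close partners borrow each other's basis functions, and that lowers both the complex and the transition state by a few kcal/mol against the separated molecules.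

That leaves the far side of the saddle point, where the two products stand.

The calculation has a reaction energy that comes to -3.9 kcal/mol between the minima at the two ends of the path, in electronic energy at ωB97M-V/def2-TZVP//B3LYP-D3(BJ)/def2-SVP in the gas phase. We note a reaction energy that comes to -3.2 kcal/mol between the minima at the two ends of the path, in electronic energy at B3LYP-D3(BJ)/def2-SVP in the gas phase. We also write a reaction energy that comes to -7.4 kcal/mol between the separate, relaxed molecules of the two sides, in electronic energy at ωB97M-V/def2-TZVP//B3LYP-D3(BJ)/def2-SVP in the gas phase. The blind forecast of -4.0 kcal/mol for the reaction energy in electronic energy between the separate, relaxed molecules of the two sides at ωB97M-V/def2-TZVP//B3LYP-D3(BJ)/def2-SVP in the gas phase proved 3.4 kcal/mol too high.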